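The bonds that have to be made and broken can be read from the labelled reaction `C1C[N+:5]([O-:4])=[CH:7]C1.FC(F)(F)[N:1]=[CH2:2]>>FC(F)(F)[N:1]1[C@H:7]2CCC[N:5]2[O:4][CH2:2]1`. As drawn, from left to right, this step is a 1,3-dipolar cycloaddition of a nitrone to an imine. Two bonds have to be made, C7-N1 and O4-C2, and no bond is lost outright. On the left stand two separate molecules. The nitrone `[O-:4][N+:5]1=[CH:7]CCC1` is a five-membered ring of N5, C7 and three methylene carbons, with O4 attached to N5 outside the ring. N5 bears a formal positive charge, O4 bears a formal negative charge, and C7 carries one hydrogen. The imine `[CH2:2]=[N:1]C(F)(F)F` has its double bond between N1 and C2; N1 bears the trifluoromethyl group, and C2 is a methylene end. New bond C7-N1 joins the ring carbon of the nitrone to the imine nitrogen, and new bond O4-C2 joins the nitrone oxygen to the imine carbon. C7-N5 drops to a single bond. N1-C2 drops to a single bond. The product `FC(F)(F)[N:1]1[CH2:2][O:4][N:5]2CCC[C@@H:7]21` is a single molecule with two five-membered rings and no formal charges. Its new ring consists of N1, C7, N5, O4 and C2, and it shares the C7-N5 bond with the ring of the nitrone. C7 is a stereocentre in the product, drawn with one defined configuration. Both reaction energies are differences between the separate, relaxed molecules of the two sides, product side less reactant side; in this class two molecules become one; geometries, harmonic frequencies and energies are all computed at B3LYP-D3(BJ)/def2-SVP in the gas phase; 298.15 K, every species an ideal gas at 1 atm. This step's reaction energy: -27.8 kcal/mol in electronic energy, -10.4 kcal/mol in free energy; the correction is +17.4 kcal/mol. +14.2 kcal/mol is the entropy term by itself: two freely moving molecules have become one, which trades translation and rotation for vibration; beside the entropy term stands +3.2 kcal/mol of zero-point energy and thermal enthalpy. Whatever the class, over 22,021 computed steps in which two molecules become one, the largest with 28 non-hydrogen atoms, the corrections have their median at +18.1 kcal/mol; +16.1 kcal/mol to +19.7 kcal/mol holds four in five; for a step whose class is not counted, that gives: electronic reaction energy plus 18.1 kcal/mol, margin 2.0 kcal/mol. That margin comes from the classes counted, most of them cycloadditions, and does not hold for every class: many steps that join two molecules add only about 15 kcal/mol. For the 73 steps counted in this class alone the correction has a median of +17.6 kcal/mol and spans +17.0 kcal/mol to +18.6 kcal/mol in four cases of five; the step told here stands inside that range. The finer rule puts the reaction energy in free energy of a further step of the class at its electronic reaction energy plus 17.6 kcal/mol, margin 1.0 kcal/mol, that range's farthest reach from its median; the margins told here describe the correction's spread, not the reaction energy's accuracy. This step by the coarser rule: -9.7 kcal/mol, against -10.4 kcal/mol from the calculation, a gap of 0.7 kcal/mol, inside that rule's margin of 2.0 kcal/mol. The class's rule, worked likewise: -27.8 kcal/mol plus 17.6 kcal/mol gives -10.2 kcal/mol, 0.2 kcal/mol from the computed -10.4 kcal/mol, inside the class's margin of 1.0 kcal/mol; the nearer estimate is the class's.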